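`CC(=O)[NH:6][C@@H:7]1[C@H:8]([O:4]Cc2ccccc2)[O:14][C@H:1]([CH2:10][OH:13])[C@@H:5]([NH2:9])[C@@H:11]1[OH:2]`

An acetamide nitrogen N6 on C7, a benzyloxy oxygen O4 on C8, a hydroxymethyl carbon C10 on C1, an amino nitrogen N9 on C5 and a hydroxyl oxygen O2 on C11 sit around the moving part of this molecule: `CC(=O)[NH:6][C@@H:7]1[C@H:8]([O:4]Cc2ccccc2)[O:14][C@H:1]([CH2:10][OH:13])[C@@H:5]([NH2:9])[C@@H:11]1[OH:2]`. The moving part is the ring C7-C8-O14-C1-C5-C11, with O14 as its ring oxygen and C8 bonded to both O14 and O4. The motion is a tetrahydropyran ring passing out of its chair. Every ring carbon carries a substituent, and the drawing fixes the configuration at each of them while leaving the fold of the ring open. The amide hydrogen H6 sits on N6, and the hydroxyl hydrogen H13 sits on O13 at the end of the hydroxymethyl arm. The neural network potential OrbMol v2 supplied coordinates and energies. The answer must settle several questions. Which chair does the path leave, and where do the ring substituents stand in it? Which form lies at the far end of the step? Does the total pucker change much along the way? Do H6 and O13 meet, and does H13 reach O4? What does the step cost in energy, and in which direction?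

The chair is the one in which N6 on C7 is axial, O4 on C8 is equatorial, C10 on C1 is equatorial, N9 on C5 is equatorial and O2 on C11 is equatorial. The path starts from this chair, which need not be the lower one. From the chair the ring passes to a boat-like form. The potential approximates ωB97M-V in def2-TZVPD. The total pucker of the ring reads 0.57 Å at the top of the barrier, against 0.59 Å in the chair and 0.69 Å in the boat-like form. In the chair the contact H6···O13 is 3.9 Å, at the top of the barrier 2.2 Å, in the boat-like form 2.0 Å. The contact H13···O4 moves from 4.2 Å in the chair to 3.1 Å at the top of the barrier and to 2.1 Å in the boat-like form. Gas-phase electronic energy is meant, counted from the starting minimum. The step begins with a climb of 5.6 kcal/mol to the saddle point. The path was followed from a single initial conformer. The second minimum sits 4.2 kcal/mol above the first. The boat-like form leaves its well with 1.4 kcal/mol for the reverse step. The inverted chair lies beyond this step and was not computed.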